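Question: for the reaction `C[C:7](O)=[O:2].C=[C:1]=[C:3](C)C>>C=[C:1]1[C@:7](C)(O)[O:2][C:3]1(C)C`, which bonds change, in what sequence, and how high is the barrier?

In the acid, C7 carries a methyl group and a hydroxyl group and is double-bonded to O2. In the allene, C3 carries two methyl groups and is double-bonded to the inner carbon C1, which is also double-bonded to a methylene end. Two new bonds must form, C7-C1 and O2-C3. The C3-C1 bond drops to a single bond, and the C7-O2 bond drops to a single bond. The drawn product has a ring of four atoms, made up of C1, C7, O2 and C3. The hydroxyl and methyl groups stay on C7, the two methyl groups stay on C3, and the methylene end stays on C1 as an exocyclic double bond. Every atom of both partners is still present in the product.

The forecaster pictured such a closure between two pi systems as intrinsically costly. It argued that orbital considerations would force a strongly uneven path. The forecaster reasoned that C7 would be the electrophilic site of the acid. It reasoned that attack through C1 would leave positive character on C3. The two methyl groups on C3 were expected to stabilize that charge. O2 was expected to gain alkoxide-like character. The forecaster concluded that C7-C1 would change first and that O2 would swing onto C3 after the barrier. A path in two stages through a single transition state should result. The forecaster expected a central transition state because bond formation would already be required at the saddle point. It reasoned that the charge separation and the four-membered ring would both cost energy.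

The answer needs three things from the calculation: where the atoms stand at points of the path, how high the saddle point is, and how the two new bonds are spaced along the path. For all that comes next, barriers are counted from the complex of the two partners; unless something else is named they are given in electronic energy, in the gas phase, at B3LYP-D3(BJ)/def2-SVP. By bond order is meant the Wiberg bond order in the IAO basis, by charge the IAO charge.

The two distances to look at are C7-C1 and O2-C3. At 23% of the stretch of the path in which the bonds change the electronic energy at B3LYP-D3(BJ)/def2-SVP in the gas phase is 42.8 kcal/mol above the complex of the two partners, with C7-C1 at 1.98 Å (bond order 0.28), O2-C3 at 2.56 Å (0.07).

Where does the transition state lie? The transition state lies at 49% of the stretch of the path in which the bonds change. The height of that saddle point comes out as a barrier of 58.1 kcal/mol in electronic energy above the complex of the two partners at B3LYP-D3(BJ)/def2-SVP in the gas phase. Beside it stands a barrier of 59.2 kcal/mol in electronic energy above the complex of the two partners at ωB97M-V/def2-TZVP//B3LYP-D3(BJ)/def2-SVP in the gas phase. The blind forecast of 37.0 kcal/mol for the barrier in electronic energy above the complex of the two partners at B3LYP-D3(BJ)/def2-SVP in the gas phase came out 21.1 kcal/mol too low. Turning to its place on the path, the blind forecast that the transition state would be central holds: judged by how far the bond changes have come, the transition state is central.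

At what point does each new bond move? C7-C1 is half changed at 36% of the stretch of the path in which the bonds change, and O2-C3 is half changed at 60% of that stretch. At the transition state, O2-C3 is less advanced than C7-C1. Now the sequence. The blind forecast that C7-C1 would change before O2-C3 along the path holds: along the path O2-C3 lags behind C7-C1. As for the shape of the path, the forecast that the path would run in two stages does not hold: along the path the bonds change in one stage.

Next on the path, the contact to look at is O2-C3. At 98% of the stretch of the path in which the bonds change the electronic energy at B3LYP-D3(BJ)/def2-SVP in the gas phase is 22.2 kcal/mol above the complex of the two partners, with C7-C1 at 1.50 Å (bond order 0.95), O2-C3 at 1.73 Å (0.80). At 98% of that stretch the path is not yet at its end: the energy there lies 18.7 kcal/mol above the minimum at the product end of the path. The calculation gives a reaction energy of 3.5 kcal/mol in electronic energy between the minima at the two ends of the path at B3LYP-D3(BJ)/def2-SVP in the gas phase.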